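`C[CH2:5]O[CH:3](C)[O:4]O`

The ring in which the bonds change has four atoms at the saddle point, C3, O4, H5 and C5, and it belongs to the step `C[CH2:5]O[CH:3](C)[O:4]O>>C[CH:5]1O[CH:3]1C.O[OH:4]`. In the reactant `C[CH2:5]O[CH:3](C)[O:4]O`, C3 carries a methyl group, the ether oxygen and O4, and O4 carries a hydroxyl group. C5 is the methylene carbon of the ethyl group on that ether oxygen, and H5 is one of its hydrogens. Reading across the arrow, C3-O4 breaks and C5-H5 breaks, while C3-C5 forms and O4-H5 forms. The ether oxygen keeps both of its carbons, so C3-C5 closes a three-membered ring in `C[CH:5]1O[CH:3]1C`, and O4 departs with H5 as `OO`.

The saddle point and the minima on both sides were optimised at B3LYP-D3(BJ)/def2-SVP in gas phase; every other level here is a single point on those geometries. What this case can show is therefore narrow: one saddle point, three levels. How far does the barrier of this step differ from level to level, and how high does it stand at each? And what reaction energy goes with each level? For what comes next, energies are given in electronic energy at B3LYP-D3(BJ)/def2-SVP in the gas phase, unless something else is named, and a barrier is counted from the minimum at the reactant end of the path.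

What does the dispersion term do to this barrier? At B3LYP-D3(BJ)/def2-SVP, in electronic energy, the D3(BJ) dispersion term moves the barrier, counted from the minimum at the reactant end of the path, by 0.5 kcal/mol, which counts as about the same. The remaining level carries another functional and another basis set. Going from B3LYP-D3(BJ)/def2-SVP to M06-2X/def2-TZVP//B3LYP-D3(BJ)/def2-SVP, in electronic energy in the gas phase, raises the barrier, counted from the minimum at the reactant end of the path, by 6.1 kcal/mol.

Those are the shifts. How high, then, does the saddle point stand at each level? The barrier in electronic energy above the minimum at the reactant end of the path in the gas phase, always with the saddle point and the minima on both sides as optimised at B3LYP-D3(BJ)/def2-SVP, comes to 87.5 kcal/mol at B3LYP-D3(BJ)/def2-SVP, 88.0 kcal/mol at B3LYP/def2-SVP and 93.5 kcal/mol at M06-2X/def2-TZVP.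

The other end of the path remains. What reaction energy belongs to this step? The calculation yields a reaction energy in electronic energy between the minima at the two ends of the path at B3LYP-D3(BJ)/def2-SVP in the gas phase that comes to 25.9 kcal/mol. Single points on the same minima return a reaction energy in electronic energy between the minima at the two ends of the path at B3LYP/def2-SVP//B3LYP-D3(BJ)/def2-SVP in the gas phase that comes to 26.0 kcal/mol. The remaining level gives a reaction energy in electronic energy between the minima at the two ends of the path at M06-2X/def2-TZVP//B3LYP-D3(BJ)/def2-SVP in the gas phase that comes to 22.0 kcal/mol.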